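`[H]/N=[C:5](\[C:7]#C)[NH:8][C:1](C)=O`

A ring of four reacting atoms, C1, C7, C5 and N8, stands at the saddle point of the step `[H]/N=[C:5](\[C:7]#C)[NH:8][C:1](C)=O>>C#[C:7][C:1](C)=O.N=[C:5]=[NH:8]`. A class here gathers steps in which the same bonds change; in this step a carbon-carbon bond forms, a carbon-carbon bond breaks, a carbon-nitrogen bond breaks and a carbon-nitrogen single bond becomes a double bond; its fellow members are steps that start from one molecule, from two public data sets, recomputed here. The sorting looks at the changing bonds and at which of them share an atom, at nothing beyond in the molecule; the members hold up to 10 non-hydrogen atoms.

The reactant `[H]/N=[C:5](\[C:7]#C)[NH:8][C:1](C)=O` is an open chain with no formal charge on any atom. Three groups meet at its carbon C5: an imine nitrogen bearing one hydrogen and held by a double bond, an ethynyl group attached through C7, and N8, held by a single bond. C7 is joined by a triple bond to the terminal carbon of the ethynyl group, and that carbon bears one hydrogen. N8 also bears one hydrogen, and it links C5 to an acetyl group. The carbonyl carbon of that acetyl group is C1, whose other neighbours are a methyl group and the carbonyl oxygen. Within the ring of reacting atoms, the C5-C7 bond breaks and the N8-C1 bond breaks. The C1-C7 bond forms, and the N8-C5 bond rises to a double bond. The chain comes apart into two molecules. In the ketone `C#[C:7][C:1](C)=O`, the carbonyl carbon C1 now bears the ethynyl group through the new C1-C7 bond. In the carbodiimide `N=[C:5]=[NH:8]`, C5 now bears two double bonds, one to each nitrogen.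

The two barriers told here count from the minimum at the reactant end of the path; in this class one molecule passes through the saddle point; all at B3LYP-D3(BJ)/def2-SVP, geometries and harmonic frequencies too, as an ideal gas at 298.15 K and 1 atm. A free energy of activation holds more than the electronic barrier: the changes in zero-point energy and thermal enthalpy, and the entropy change times minus the temperature. This step has an electronic barrier of 80.5 kcal/mol; in free energy it stands at 76.4 kcal/mol: a correction of -4.1 kcal/mol. -3.0 kcal/mol is the median correction over 151 of the class's steps, and -4.1 kcal/mol to -1.5 kcal/mol holds four in five of them; the step told here lies at the lower end of that range. An estimate for a further step of the class: its electronic barrier with 3.0 kcal/mol taken off, give or take 1.5 kcal/mol; at least four counted steps in five bear that out. For this step the median correction gives 77.5 kcal/mol, the computed barrier 76.4 kcal/mol: a gap of 1.1 kcal/mol, inside the margin.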